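Which bonds have to be made and broken in `C[C:2](O)([NH:5][CH3:4])[CH3:8]>>C[C-:2](O)[NH+:5]=[CH2:4].[CH4:8]`, and what barrier does this step have?

Start with the three bonds that the drawing demands: C8-H4 forms, C2-C8 breaks and C4-H4 breaks. Its class: steps of two public data sets, computed anew, in which bonds between the same elements form, break and change their order in the same pattern.

Now read the reactant, `C[C:2](O)([NH:5][CH3:4])[CH3:8]`, atom by atom. It is one neutral, open-chain molecule with no ring and no formal charge. C2 is a saturated carbon with four neighbours: a hydroxyl group, an unlabelled methyl group, the methyl carbon C8 and the nitrogen N5. N5 is an amine nitrogen with three neighbours: C2, C4 and one hydrogen of its own. C4 is a methyl carbon on that nitrogen, and H4 is one of its three hydrogens.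

Look next at where the two ends of the change lie. The carbon that gives up H4 is C4, on the nitrogen side of the molecule. The carbon that receives H4 is C8, on C2. The two methyl carbons are not bonded to each other, and N5 and C2 stand between them. So H4 passes from C4 to C8, and C8 parts from C2 in the same step.

The right-hand side holds two separate species. One is methane, `[CH4:8]`, in which C8 keeps its three original hydrogens and has the former H4 as its fourth. The other is `[CH2:4]=[NH+:5][C-:2](C)O`: C4 is now a methylene end with a double bond to N5, N5 bears a formal positive charge, and C2, left with three neighbours, bears a formal negative charge.

The geometries come from B3LYP-D3(BJ)/def2-SVP; the barriers, electronic energies in the gas phase, count from the minimum at the reactant end of the path. The barrier of this step: 72.5 kcal/mol at B3LYP/def2-SVP; 72.3 kcal/mol at B3LYP-D3(BJ)/def2-SVP; the move, -0.2 kcal/mol. Among the 79 steps of its class computed alike the median move is -0.2 kcal/mol; between -0.6 kcal/mol and +0.7 kcal/mol lie eight of ten: this step lies inside that span. The class's median move, -0.2 kcal/mol, is small: what counts on a next step of this class computed alike is the allowance: the barrier at B3LYP/def2-SVP with the median added came within 0.9 kcal/mol of the barrier at B3LYP-D3(BJ)/def2-SVP in eight of ten or more of these steps. For this step too the sum came within the allowance: 72.3 kcal/mol, 0.0 kcal/mol from its barrier at B3LYP-D3(BJ)/def2-SVP; without the median added the miss is 0.2 kcal/mol; this step is one of the 79 steps counted. On the same geometries the more reliable ωB97M-V/def2-TZVP gives this step a barrier of 81.0 kcal/mol.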